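`CC(=O)Oc1ccc([C:3]#[N+:8][S-:5])cc1.CO[CH:6]=[CH2:4]`

The bonds to make are C3-C6 and S5-C4, and the bonds that give way for them are C3-N8 and C6-C4, in the reaction `CC(=O)Oc1ccc([C:3]#[N+:8][S-:5])cc1.CO[CH:6]=[CH2:4]>>CO[C@@H:6]1[C:3](c2ccc(OC(C)=O)cc2)=[N:8][S:5][CH2:4]1`. A synthetic chemist reads this drawing as a way of building a ring from two open-chain pieces, so I start by taking stock of each piece.

On the left stands a nitrile sulfide. C3 carries the benzene ring and is triply bonded to N8, which bears a formal plus charge. N8 is joined to S5, which bears a formal minus charge. The benzene ring also carries an acetate ester para to C3, and none of the atoms of that ester group is labelled.

The partner is methyl vinyl ether. C6 carries the methoxy group and one hydrogen, C4 is the methylene end, and the two are joined by a double bond.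

So a chain of three atoms, C3, N8 and S5, meets a unit of two atoms, C6 and C4. The chain offers its two ends, C3 and S5. Which end goes to which alkene carbon? As drawn, C3 takes the methoxy-bearing C6, and S5 takes the methylene carbon C4.

The product is a five-membered ring, with three atoms from one partner and two from the other. It carries no formal charges. C3 keeps the benzene ring and C6 keeps the methoxy group. N8 stays joined to S5, so the ring holds sulfur next to nitrogen. C6 is a stereocentre in the product, drawn as one enantiomer.

How high is the pass between the two partners and this ring?

No structure was relaxed in a solvent: each number there rests on single points at the gas-phase geometries and is set against the gas phase; energies are electronic, at B3LYP-D3(BJ)/def2-SVP, the barrier counted from the complex of the two partners; 0.5 kcal/mol or less counts as about the same. The calculation gives this step a barrier of 16.9 kcal/mol in the gas phase. In acetonitrile the conductor-like model raises the barrier by 1.2 kcal/mol and SMD raises it by 1.2 kcal/mol. In toluene the conductor-like model raises the barrier by 0.6 kcal/mol and SMD raises it by 0.8 kcal/mol. In the conductor-like model the barrier comes out 0.6 kcal/mol higher in acetonitrile than in toluene. Charges are IAO charges. The labelled atoms are C3, N8 and S5 of the nitrile sulfide and C6 and C4 of the ether: C3-C6 and S5-C4 are the new bonds, C3-N8 drops to a double bond, and C6-C4 drops to a single bond. At the transition state the labelled atoms bear about as much charge, signs aside, as at the reactant end of the path. Take 100 steps computed alike whose labelled atoms bear about as much charge, signs aside, at the transition state: acetonitrile in the conductor-like model lowers the barrier in 46 of them, leaves it about the same in 36 and raises it in 18; this step is among the 18 with the higher barrier; in SMD acetonitrile raises this step's barrier.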